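`C[C@H:7]1[C@H]2C[O:1][C@H:8]21`

Let us start with what both reactions share. We have an oxygen-containing four-membered ring fused to a cyclopropane, and the three-membered ring holds C7, C8 and one further carbon. C8 carries O1 and the hydrogen H8. In both cases the same things happen in the drawing: C7-C8 breaks, C8-H8 breaks, and C7-H8 forms, which means H8 walks from C8 over to its neighbour C7 while the cyclopropane opens. The three reacting atoms C7, C8 and H8 form a ring of three at the transition state. What is left at C8 is a carbon with a formal negative charge next to a formally positive O1.

Here is the methyl case written out: `C[C@H:7]1[C@H]2C[O:1][C@H:8]21>>C[CH2:7][C@H]1C[O+:1]=[C-:8]1`. And the hydroxy case: `O[C@H:7]1[C@H]2C[O:1][C@H:8]21>>O[CH2:7][C@H]1C[O+:1]=[C-:8]1`.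

The one change is the group on C7: methyl in one, hydroxy in the other. That is directly on a reacting atom, the carbon that gives up its ring bond and takes up H8.

What do we want to know? How high is the barrier in each case, and which way does the swap move it? Does the hydrogen sit at a different place between its two carbons? Does the step end at a different energy?

For the energies we need a convention: energies are given in electronic energy at ωB97M-V/def2-TZVP//B3LYP-D3(BJ)/def2-SVP in the gas phase, unless something else is named, and a barrier is counted from the minimum at the reactant end of the path. With that settled, the calculation finds that from the methyl member to the hydroxy member the barrier in electronic energy above the minimum at the reactant end of the path at ωB97M-V/def2-TZVP//B3LYP-D3(BJ)/def2-SVP in the gas phase goes up by 2.0 kcal/mol, from 53.7 kcal/mol to 55.7 kcal/mol.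

Now the transition states. The group stands on C7. We ask about C7-H8 and set it against C8-H8, the bond that H8 is leaving. In the calculated geometry, C7-H8 at the transition state of the methyl member, 1.36 Å, is longer than C8-H8, 1.32 Å. Turning to the other case, the calculation finds that C7-H8 at the transition state of the hydroxy member, 1.33 Å, and C8-H8, 1.35 Å, are about the same.

Next we want the ring bond C7-C8 and how far each bond has come, and for that we fix our terms: bond orders are Wiberg bond orders in the IAO basis, at B3LYP-D3(BJ)/def2-SVP. Setting the two saddle points side by side, the calculation finds that the two members are about the same in the C7-H8 distance, the C7-C8 distance, the share of its change in bond order that C7-H8 has made, the share of its change in bond order that C8-H8 has made and the share of its change in bond order that C7-C8 has made, all at the transition state. As for the place on the path, the transition state is central in both members.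

Where does the step end? According to the calculation, the reaction energy in electronic energy between the minima at the two ends of the path at ωB97M-V/def2-TZVP//B3LYP-D3(BJ)/def2-SVP in the gas phase for the methyl member, 27.2 kcal/mol, and that for the hydroxy member, 26.7 kcal/mol, are about the same.

One thing remains on the board, the barriers at the level of the geometries themselves. There the calculation gives a barrier of 54.4 kcal/mol in electronic energy above the minimum at the reactant end of the path at B3LYP-D3(BJ)/def2-SVP in the gas phase for the methyl member. Beside it we write a barrier of 56.2 kcal/mol in electronic energy above the minimum at the reactant end of the path at B3LYP-D3(BJ)/def2-SVP in the gas phase for the hydroxy member.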